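What does one cyclopropyl group do to a ring-forming addition when it stands on a carbon that gains a new bond? The parent reaction joins a diene and an aldehyde: `[CH2:4]=[CH:2][CH:1]=[CH2:7].FC(F)[CH:5]=[O:9]>>FC(F)[C@@H:5]1[CH2:4][CH:2]=[CH:1][CH2:7][O:9]1`. Its partner in the comparison starts from `C=C/C=C/C1CC1` in place of `C=CC=C` and meets the same aldehyde, `O=CC(F)F`, as drawn in `C1CC1/[CH:7]=[CH:1]/[CH:2]=[CH2:4].FC(F)[CH:5]=[O:9]>>FC(F)[C@H:5]1[CH2:4][CH:2]=[CH:1][C@@H:7](C2CC2)[O:9]1`. The two reactions differ in the group on C7, hydrogen in one and cyclopropyl in the other, and in nothing else. Two bonds form in each: C4-C5 joins one end of the diene to the carbonyl carbon, and C7-O9 joins the other end to the carbonyl oxygen. A six-membered ring closes, C2-C1 rises to a double bond, and C4-C2, C1-C7 and C5-O9 each drops to a single bond. The varied group sits directly on a reacting atom, C7, the carbon of the new C7-O9 bond; C4 lies at the opposite end of the diene.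

How high does the barrier stand in each member, and which forming bond answers to the group? Throughout, the level is ωB97M-V/def2-TZVP//B3LYP-D3(BJ)/def2-SVP in the gas phase, the energies are given in electronic energy and a barrier is counted from the separated molecules, unless something else is named. For the barrier itself, going from the hydrogen member to the cyclopropyl member lowers the barrier in electronic energy above the separated molecules at ωB97M-V/def2-TZVP//B3LYP-D3(BJ)/def2-SVP in the gas phase by 4.6 kcal/mol, from 19.5 kcal/mol to 14.9 kcal/mol.

The transition states come next, starting at the substituted carbon. How long is C7-O9 in each? In the optimised structures, C7-O9 at the transition state of the cyclopropyl member, 2.25 Å, is longer than that bond at the transition state of the hydrogen member, 2.10 Å. The other forming bond stands at the unsubstituted end of the diene. What does C4-C5 do there? Computed side by side, C4-C5 at the transition state of the cyclopropyl member, 1.94 Å, is shorter than that bond at the transition state of the hydrogen member, 2.03 Å.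

Lengths say where atoms stand; bond orders say how much of a bond exists. Here by bond order is meant the Wiberg bond order in the IAO basis, at B3LYP-D3(BJ)/def2-SVP. Which new bond has come further in the cyclopropyl member? At the transition state of the cyclopropyl member, C7-O9 is less advanced than C4-C5. How far have the two new bonds come on average? For the two members, the mean share of their change in bond order that the two forming bonds have made at the transition state of the hydrogen member, 39%, and that at the transition state of the cyclopropyl member, 38%, are about the same. Where along the path do the saddle points stand? The transition state is early in both members. How evenly do the two forming bonds change? The calculation finds that the synchronicity at the transition state of the cyclopropyl member, 0.65, is smaller than that at the transition state of the hydrogen member, 0.82.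

Where does each step end? In the calculation, the reaction energy in electronic energy between the separate, relaxed molecules of the two sides at ωB97M-V/def2-TZVP//B3LYP-D3(BJ)/def2-SVP in the gas phase for the hydrogen member, -33.9 kcal/mol, and that for the cyclopropyl member, -34.3 kcal/mol, are about the same. How much does the gap between the members hang on the method? The method of the geometries has its own pair of barriers: the barrier in electronic energy above the separated molecules at B3LYP-D3(BJ)/def2-SVP in the gas phase for the hydrogen member, 13.8 kcal/mol, is higher than that for the cyclopropyl member, 9.3 kcal/mol.

And does the barrier go along with a bond distance at the transition state? In this pair the lower barrier in electronic energy above the separated molecules at ωB97M-V/def2-TZVP//B3LYP-D3(BJ)/def2-SVP in the gas phase goes with the shorter C4-C5 distance at the transition state.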